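`c1coc([C:9](c2ncco2)=[CH:8][CH2:7][N:5]=[N+:3]=[N-:2])n1>>c1coc([C:9](c2ncco2)([N:2]=[N+:3]=[N-:5])[CH:8]=[CH2:7])n1`

`N#C[C:9](C#N)=[CH:8][CH2:7][N:5]=[N+:3]=[N-:2]>>N#C[C:9](C#N)([CH:8]=[CH2:7])[N:2]=[N+:3]=[N-:5]`

Each of the two reactions drawn here, read from left to right, is a [3,3]-sigmatropic shift of an allylic azide (Winstein rearrangement).

What stays the same in both reactions is the three-carbon chain and the azide on it. C7 is a methylene carbon that carries the azide through N5; N3 is the middle nitrogen of the azide and N2 is its free end. C7 is joined to C8, a carbon with one hydrogen, and C8 is double-bonded to C9, which has no hydrogen. In the oxazol-2-yl member and the cyano member alike, N2-C9 forms and N5-C7 breaks in the same step. C7-C8 rises to a double bond and C8-C9 drops to a single bond. The azide ends up attached through N2, and N5 becomes its new free end.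

The one change between the two molecules is the pair of identical groups on C9, an atom that gains a bond in the reaction. The oxazol-2-yl member has two oxazol-2-yl groups there. The oxazol-2-yl group is a five-membered ring with one oxygen and one nitrogen, attached through the ring carbon that lies between them. The cyano member has two cyano groups there, each attached through its carbon. Each product carries the azide on C9 beside that same pair of groups, and C8 and C7 form a vinyl group on C9.

For either member a barrier is the height above the reactant at its lowest located minimum; the numbers compared are barriers at B3LYP-D3(BJ)/def2-SVP in the gas phase; at 1.0 kcal/mol or less a gap counts as too close to call; the geometries come from B3LYP-D3(BJ)/def2-SVP for both kinds of energy, the harmonic frequencies from the same level; 298.15 K and 1 atm, ideal gas, are the conditions of the free energies.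

For the oxazol-2-yl member the barrier in electronic energy is 27.2 kcal/mol, for the cyano member it is 32.3 kcal/mol, a gap of 5.1 kcal/mol with the oxazol-2-yl member as the lower.

The oxazol-2-yl member's barrier stands at 26.6 kcal/mol and the cyano member's at 32.3 kcal/mol in free energy; the gap is 5.7 kcal/mol, and the lower barrier is the oxazol-2-yl member's.

Between electronic energy and free energy the two barriers move by -0.6 kcal/mol (the oxazol-2-yl member) and 0.0 kcal/mol (the cyano member): the gap (the cyano member's barrier less the oxazol-2-yl member's) goes from +5.1 kcal/mol to +5.7 kcal/mol and so moves by 0.6 kcal/mol.

Over 106 counted pairs, made of 82 reactions of this class, 0.1 kcal/mol is the median size of a barrier's move and 0.3 kcal/mol that of a gap's; eight of ten gaps move by 0.6 kcal/mol or less; among the 92 pairs with a called gap in electronic energy the order is the same in free energy for 87, the other way round for none and too close to call for 5; this pair is one of those counted.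

Should a further pair of this class come up, the gap in free energy is estimated as the gap in electronic energy, plus or minus 0.6 kcal/mol in eight cases of ten; a barrier by itself moves by 0.1 kcal/mol in the median, no further than a gap (0.3 kcal/mol); the 0.6 kcal/mol comes from the spread of the gaps' moves and says nothing of the error of the harmonic treatment.

This pair's gap moves by 0.6 kcal/mol, within the allowance of 0.6 kcal/mol; and the order stands: the lower barrier is the oxazol-2-yl member's in electronic energy and in free energy.

How often such an estimate holds was counted on some computed cases of the class; for further cases it may hold less often.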